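`CCOC(=O)c1nc2sc([C:7](C)=[O:6])c(C)c2c(=O)o1.[IrH+:4]<-1<-2<-3<-4<-5(<-[cH]6[cH]2[cH]5[cH-]3[cH]64)[N:5](S(=O)(=O)c2ccc(C)cc2)CC[NH2:3]1>>CCOC(=O)c1nc2sc([C@H:7](C)[OH:6])c(C)c2c(=O)o1.[Ir+:4]<-1<-2<-3<-45([NH:3]CC[N:5]5S(c5ccc(cc5)C)(=O)=O)<-[cH]5[cH]1[cH-]4[cH]2[cH]35`. Read from the left, the drawing opens with an ethyl ester, whose carbonyl carbon is attached to an oxazinone ring. That ring shares an edge with a thiophene, and the fused carbon at that edge bears both the ring nitrogen and the sulfur. The thiophene carries a methyl group and, next to it, an acetyl group, whose carbonyl carbon is C7 and whose oxygen is O6. The other molecule is centred on Ir4, which holds the hydride H4 and, through N3, an amine that still bears H3. From N3 an ethane bridge runs to N5, the nitrogen that carries the tosyl group, and N5 is also attached to Ir4, closing a chelate ring.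

The step is the reduction of a carbonyl group by an iridium hydride and the amine bound beside it. In the starting complex Ir4 bears cyclopentadienyl and a tosylated ethylenediamine. The neural network potential OrbMol v2 provided both geometries and energies. The charges drawn on the metal and on its ring cancel, and the complex is neutral. The two drawn molecules form a single complex at the start and at the end.

In the end structure C7 is a stereocentre carrying the former H4, its methyl group, the thiophene and O6, and O6 belongs to a hydroxyl group with H3. N3 remains attached to Ir4 and to the ethane bridge. In the drawing C7-H4 and O6-H3 form, and Ir4-H4 and N3-H3 break.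

The drawing leaves two matters open. How does the thiophene on C7 lie against the cyclopentadienyl ring of Ir4, and how far have H4 and H3 travelled at the top of the climb? The aromatic ring on C7 points away from the ring ligand of Ir4, and the opposite arrangement was not computed. At the saddle point the hydride lies nearer to carbon than to the metal but still bridges both, and the proton is on the move.

The atoms in transit come first. Ir4-H4 passes from 1.59 Å in the starting form to 1.93 Å at the top of the barrier, and in the starting form N3-H3 is 1.02 Å, at the top of the barrier 1.19 Å. C7-H4 is 1.21 Å at the top of the barrier and 1.10 Å in the final form, and in the final form O6-H3 comes to 0.98 Å. The saddle-point length of O6-H3 is left out, as the method fixes it less well. At the top of the barrier the angle Ir4-H4-C7 comes to 154°, and the angle N3-H3-O6 is 168° at the top of the barrier.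

The heavy atoms follow the same path. O6-C7 passes from 1.22 Å in the starting form to 1.34 Å at the top of the barrier and to 1.41 Å in the final form. Ir4-N3 moves from 2.14 Å in the starting form to 2.08 Å at the top of the barrier and to 1.94 Å in the final form, and in the starting form Ir4-N5 is 2.12 Å, at the top of the barrier 2.06 Å, in the final form 2.01 Å.

The energies come next. OrbMol v2 imitates ωB97M-V/def2-TZVPD, and a small network trained at that level on similar steps corrected its electronic energies. Zero-point energy is not part of the electronic energies, while a hydrogen moves in this step. Barriers count from the starting minimum, in gas-phase electronic energy. The step passes over an activation barrier of 21.0 kcal/mol. A single arrangement and conformer of the partners was followed, and a lower one may exist. The step ends 5.1 kcal/mol above its start, and the final form then has an activation barrier of 15.9 kcal/mol for the way back.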